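`C/[N:1]=[N+:9](\C)[N-:3]C(=O)CC#N.C[C:2]#[CH:4]>>C[N:1]1[N:9](C)[N:3](C(=O)CC#N)[CH:4]=[C:2]1C`

`C/[N:1]=[N+:9](\C)[N-:3]C(=O)CC#N.FC(F)[C:2]#[CH:4]>>C[N:1]1[N:9](C)[N:3](C(=O)CC#N)[CH:4]=[C:2]1C(F)F`

The two reactions shown share their class: either one, taken from left to right as drawn, is a 1,3-dipolar cycloaddition of an azimine to an alkyne.

The two reactions differ in one group: the group on C2 is methyl in the methyl member and difluoromethyl in the difluoromethyl member. On the left-hand side of each reaction stand two separate molecules, the azimine and an alkyne. The azimine holds a chain of three nitrogen atoms, N1, N9 and N3. N1 carries a methyl group and is double-bonded to N9; N9 carries a methyl group and a formal positive charge; N3 carries a formal negative charge and a cyanoacetyl group. The alkyne has the triple bond C2-C4, with a hydrogen on C4. On the right-hand side of each reaction stands one molecule, a five-membered ring of N1, N9, N3, C4 and C2, free of formal charges. Two bonds form, N1-C2 and N3-C4; the left-hand side has neither of them. The N1-N9 bond drops to a single bond. C2-C4, triple on the left-hand side, is a double bond on the right-hand side. No bond breaks. The changed group stands directly on C2, an atom whose bonds change, on each side: on the left-hand side C2 is an alkyne carbon, and on the right-hand side it is a ring carbon bonded to N1 and C4.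

Both reaction energies are defined alike: the difference between the separate, relaxed molecules of the two sides, with the left-hand side subtracted; reactants and products keep the structures optimised at B3LYP-D3(BJ)/def2-SVP, at whichever level their energy is computed; which member has the lower, that is the more negative, reaction energy is said only for differences above 1.0 kcal/mol; gas phase and electronic energy are common to the four reaction energies. The methyl member has a reaction energy of -55.7 kcal/mol at B3LYP/def2-SVP, the difluoromethyl member one of -61.0 kcal/mol: the difluoromethyl member is lower in reaction energy by 5.3 kcal/mol. At B3LYP-D3(BJ)/def2-SVP, -62.0 kcal/mol is computed as the reaction energy of the methyl member, -67.1 kcal/mol as that of the difluoromethyl member, so that the difluoromethyl member lies 5.1 kcal/mol lower. On paper, the difluoromethyl member's reaction forwards and the methyl member's backwards add up to an exchange, whose energy is the difluoromethyl member's reaction energy less the methyl member's. Putting B3LYP-D3(BJ)/def2-SVP in place of B3LYP/def2-SVP shifts the methyl member's reaction energy by -6.3 kcal/mol and the difluoromethyl member's by -6.1 kcal/mol; the difference between the two changes by 0.2 kcal/mol, from -5.3 kcal/mol to -5.1 kcal/mol. In this class, where 570 pairs of 377 reactions are counted, a pair's difference changes by a median of 0.4 kcal/mol, against 8.0 kcal/mol for a reaction energy alone, both as sizes; in eight pairs out of ten the change is 0.9 kcal/mol or less; 460 pairs can be ranked at B3LYP/def2-SVP, and at B3LYP-D3(BJ)/def2-SVP the ranking is unchanged in 424, reversed in none and lost, as too close, in 36; this pair was itself counted. In the case of one more pair from this class, estimate the difference at B3LYP-D3(BJ)/def2-SVP by the one at B3LYP/def2-SVP; eight times out of ten the two lie within 0.9 kcal/mol; the ranking is kept in 424 of 460 ranked pairs; the 0.4 kcal/mol of a difference compares with 8.0 kcal/mol for a reaction energy on its own: at least double; whether either level is right in itself, these counts do not say. Held against that rule, this pair's difference changes by 0.2 kcal/mol, within the rule's 0.9 kcal/mol; the ranking is the same both times: the difluoromethyl member lies lower at B3LYP/def2-SVP and at B3LYP-D3(BJ)/def2-SVP.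

How often such an estimate holds was counted on some computed cases of the class; for further cases it may hold less often.

On the same geometries the more reliable ωB97M-V/def2-TZVP gives reaction energies of -60.8 kcal/mol for the methyl member and -64.8 kcal/mol for the difluoromethyl member.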